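How high is the barrier when an aryl amide turns about its carbon-nitrogen bond? Start from the drawings: `C1CN(CCC1C)c1[c:3](ccc(N2CCN(C)CC2)n1)[NH:1][C:6](=[O:5])[c:7]1[o:8]c(c[cH:2]1)C#N`, compound P, and `[C@H](/[C:11](=C\c1ccc(C(C)(C)C)cc1)[C:13]([NH:14][c:12]1cc2c(OCCO2)cc1)=[O:9])(CC)C`, compound Q. The step, each time, is a rotation about the bond from carbon to nitrogen of an N-aryl amide. Source first, then the atoms. Both energies and geometries were obtained with a neural network potential named OrbMol v2.

In both drawings a carbonyl carbon, C6 in compound P and C13 in compound Q, is bonded to an amide nitrogen, N1 or N14, and that nitrogen holds one hydrogen and one aromatic ring. The neighbours differ. In compound P the carbonyl carbon bears a furan ring through C7, with the ring oxygen O8 bonded to C7 and a cyano group on the far side of that furan. The ring on N1 is a pyridine: a ring neighbour of C3 holds a methylpiperidine through its nitrogen, and a methylpiperazine sits further round. In compound Q the carbonyl carbon bears the alkene carbon C11, which holds a branched butyl group and is doubly bonded to a carbon carrying a phenyl ring with a tertiary butyl group. The ring on N14 is a benzene fused to a dioxane-type ring, and both ring neighbours of C12 hold hydrogen.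

OrbMol v2 was built to copy ωB97M-V with def2-TZVPD. Now the energies. Values are gas-phase electronic energy, measured from the first minimum. The calculation returns a climb of 19.2 kcal/mol to the saddle point for compound P and a saddle point 13.5 kcal/mol above the start for compound Q. One starting conformer of each molecule was followed.

Compound P first. The end of compound P lies 3.7 kcal/mol above the start. The ledger also holds 15.5 kcal/mol for the reverse step of compound P. C3 and H1 of compound P trade places: C3 is on the side of O5 before the turn, H1 after the turn. The torsion angle O5-C6-N1-H1 of compound P moves from about 180° through 63° at the saddle to about -5°. Before the turn the torsion O5-C6-N1-C3 of compound P is about 0°, at the transition state -63°, after the turn about 165°. At the saddle point both groups on N1 of compound P lean toward O5, one on each face of the carbonyl plane. At the saddle point C6-N1 of compound P comes to 1.43 Å; it is 1.35 Å before the turn and 1.36 Å after the turn. The total of the bond angles around N1 of compound P is 360° before the turn, about 335° in the transition state and 359° after the turn. At the transition state C6-O5 of compound P comes to 1.21 Å; it is 1.22 Å before the turn and 1.22 Å after the turn. At the saddle point C6-C7 of compound P comes to 1.47 Å; it is 1.49 Å before the turn and 1.49 Å after the turn. Before the turn the twist about C6-C7 (zero when flat) of compound P is about 0°, at the transition state about 0°, after the turn about 10°. Before the turn the distance H1···O8 of compound P is 2.3 Å, at the transition state 3.4 Å, after the turn 3.8 Å. The group joined through C3-N1 of compound P turns as well.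

Then compound Q. Before the turn C12 of compound Q stands on the side of O9, and after the turn H14 does. At the transition state C13-N14 of compound Q comes to 1.45 Å; it is 1.37 Å before the turn and 1.37 Å after the turn. A turn about C11-C13 of compound Q comes with the motion, and a turn about N14-C12 of compound Q comes with the motion. Counted from the start, the final form of compound Q is 1.9 kcal/mol higher.

Now the pair together. Compound Q passes over a barrier 5.7 kcal/mol lower than that of compound P. A note on that gap. The molecules differ in more than the groups next to the axis. And a note on paths. Each molecule has one located transition state here, and others may exist.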